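The reactant `Fc1ccc(/[CH:7]=[CH:4]/[CH2:1][O:6][CH:3]=[CH2:5])cc1` carries a fluorophenyl group on C7, with the fluorine para to the chain. C7 is doubly bonded to C4, and C4 is joined to the methylene carbon C1. C1 is bonded to the ether oxygen O6, whose other neighbour is C3, the inner carbon of a vinyl group that ends in the methylene carbon C5. Read along the chain, C7, C4, C1, O6, C3 and C5 make up an allyl vinyl ether: two carbon-carbon double bonds, one on each side of the oxygen. The terminal carbon C5 bears two hydrogens, and C7, at the far end of the chain, bears the aryl group and one hydrogen. The product of the step is `Fc1ccc([C@@H:7]([CH2:5][CH:3]=[O:6])[CH:4]=[CH2:1])cc1`. Set side by side, the two structures define a Claisen rearrangement. The new bond C5-C7 forms, O6-C1 breaks, C3-O6 rises to a double bond, C1-C4 rises to a double bond, C5-C3 drops to a single bond and C4-C7 drops to a single bond. O6 changes from an ether oxygen bonded to two carbons into an aldehyde oxygen bonded to C3 alone. C7 changes from an alkene carbon into a saturated carbon with four different substituents: the aryl group, a hydrogen, a vinyl group made of C4 and C1, and the methylene carbon C5. At the saddle point, the reacting atoms form a ring of six atoms in a chair shape. Each number in a solvent rests on single points at the gas-phase geometries, in electronic energy at B3LYP-D3(BJ)/def2-SVP, and is set against the gas phase; the barrier is counted from the minimum at the reactant end of the path; up to 0.5 kcal/mol counts as about the same. The calculation gives this rearrangement a barrier of 26.1 kcal/mol in the gas phase. The fluorophenyl group stays on C7 throughout the step. The conductor-like model lowers the barrier by 1.0 kcal/mol in acetonitrile and lowers it by 0.6 kcal/mol in toluene. SMD lowers the barrier by 0.5 kcal/mol in acetonitrile and lowers it by 0.3 kcal/mol in toluene: both count as about the same as in the gas phase. The carbon-fluorine bond stands unchanged on both sides as drawn. For each solvent the two continuum models, the conductor-like one and SMD, give barriers within 0.5 kcal/mol of each other. The charges are IAO charges. The labelled atoms are the five chain carbons C1, C3, C4, C5 and C7 and the oxygen O6, and at them C5-C7 forms, O6-C1 breaks, C3-O6 rises to a double bond, C1-C4 rises to a double bond, C5-C3 drops to a single bond and C4-C7 drops to a single bond. Signs aside, the labelled atoms bear 0.17 e more charge at the transition state than at the reactant end of the path. In every 100 steps computed alike whose labelled atoms bear over 0.10 e more charge, signs aside, at the transition state, acetonitrile in the conductor-like model lowers the barrier in 64, raises it in 16 and leaves it about the same in 20: this step belongs to the 64 with the lower barrier; in SMD acetonitrile leaves this step's barrier about the same.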